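Before anything else, ask which groups sit on or next to the reacting atoms, and read the answer off the reaction as drawn: `C[Si](C)(C)c1cc[n:7][c:8]([N:1]=[N+:9]=[N-:6])c1>>C[Si](C)(C)c1cc[n:7]2[c:8](c1)[n:1][n:9][n:6]2`. As drawn, from left to right, this step is an azide-tetrazole ring closure.

What do you see on the left? You see a pyridine ring with one ring nitrogen, N7, and five ring carbons. The neighbour of N7 on one side is C8, and C8 carries the azide group. That group is a chain of three nitrogens: N1 is bonded to C8, N9 stands in the middle, and N6 stands at the free end. As drawn, N9 bears a formal positive charge, N6 a formal negative charge, and N9 has a double bond on each side.

So what sits on the reacting atoms? N7 bears no substituent: it has just its two ring neighbours, C8 and a ring carbon with a hydrogen on it. C8 has three neighbours: N7, N1 of the azide group, and another ring carbon with a hydrogen on it. And the trimethylsilyl group? Follow the ring from C8 past that hydrogen-bearing carbon, and the next ring carbon carries it. You will find it neither on a reacting atom nor next to one, and it stands across the ring from N7.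

Now look to the right. The product has a five-membered ring fused to the six-membered ring. Walk around the new ring and you pass N7, C8, N1, N9 and N6, and the two rings share N7 and C8.

Which bond is new? N7-N6 forms, joining the free end of the azide chain to the ring nitrogen. N7 now has three neighbours. What breaks? Nothing breaks as drawn: N1, N9 and N6 stay linked in a chain, and C8 keeps N1. The computed bond orders add two changes that belong to the same step: C8-N1 gains double-bond character, and the order of N9-N6 goes down. The formal charges of the left side are gone from the product as drawn. No atom leaves and none arrives, and the trimethylsilyl group stays on its ring carbon, outside the new ring.

How far a bond has come means the share that it has made of its change in Wiberg bond order between the path's two ends; energies are electronic, at B3LYP-D3(BJ)/def2-SVP, in the gas phase, counted from the minimum at the reactant end of the path. The barrier comes to 20.2 kcal/mol, the reaction energy to +0.4 kcal/mol. The saddle point in numbers: N7-N6 1.99 Å (bond order 0.44). There the forming bond has come 36% of its way; in its class, 382 steps computed alike, the median is 36% and eight of ten lie between 23% and 39%: this step lies inside that span. Cut in two at their median reaction energy, +0.9 kcal/mol, these steps part so: the half with the lower reaction energies has its saddle points at a median of 25%, the other half at 38%: in this class the bonds have come less far at the saddle points of the steps with the lower reaction energies; this step is of the half with the lower reaction energies. From class to class: of the 87 classes computed alike, the third whose median reaction energies are the most downhill (-107.9 kcal/mol to -31.5 kcal/mol) has its classes' saddle points at a median of 27%, the middle third 39%, the third at the uphill end (-9.5 kcal/mol to +39.7 kcal/mol) 51%; this step's class, at +0.9 kcal/mol, is of the last third; for related steps textbooks know this direction, the more downhill the earlier the saddle point, as the Hammond postulate. A next step of this step's class has 13 points to allow for around the class's median: eight of ten or more of its steps keep within that; less far the lower that next step's reaction energy. This step's reaction energy is better taken from ωB97M-V/def2-TZVP, which on the same geometries gives -5.3 kcal/mol. In electronic energy the step is therefore downhill, not uphill. At ωB97M-V/def2-TZVP the median reaction energy for this step's class would be about -5 kcal/mol in place of +0.9 kcal/mol, so over half of the steps counted for it are downhill, not uphill.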